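Notes to self on one step. The forecaster could see the structures and which bonds change, and it saw no number from the calculation. The step as drawn: `C1N(Cc2c3c([c:5]([O:9][C:6](C)(C)[CH:8]=[CH2:4])[cH:2]c2)nccc3)CCN(C1)C>>C1CN(CC2=C[C@@H:2]([CH2:4][CH:8]=[C:6](C)C)[C:5](=[O:9])c3ncccc23)CCN1C`

As drawn, the step is a Claisen rearrangement of an allyl aryl ether.

Reading the drawing: in the reactant O9 links the ring carbon C5 to C6. C6 carries two methyl groups and a vinyl group made of C8 and C4. C2 is the ring carbon next to C5 and bears a hydrogen. A pyridine ring is fused onto this ring, and a piperazinylmethyl group stands on it further round. In the product C4 is bonded to C2, O9 is a carbonyl oxygen on C5, and C6 keeps its two methyl groups. So C4-C2 forms and C6-O9 breaks. C8-C6 becomes double, C4-C8 becomes a single bond, O9-C5 becomes a double bond and C5-C2 falls to a single bond.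

The forecaster reasoned that the two methyl groups on C6 would make the carbon-oxygen bond a weak tertiary ether bond. The forecaster argued that these methyl groups would stabilise the partial positive charge building at C6. The forecaster thought the loss of the sextet in the reacting ring would cost less because the fused pyridine ring would keep its own. The forecaster concluded that the barrier should sit below that of a plain allyl phenyl ether. For the transition state the forecaster pictured an allyl fragment loosely bound to a phenoxyl-like ring. The forecaster assumed that the tertiary centre would let the oxygen depart early. The forecaster expected a strongly stretched C6-O9 and a long C4-C2 at the saddle.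

Now the calculation.

The origin of coordinates and energies is a neural network potential named OrbMol v2.

Gas-phase electronic energy is meant, counted from the starting minimum, if nothing else is said.

The climb comes out as a barrier of 29.5 kcal/mol. The blind forecast of 28.0 kcal/mol for the barrier lay 1.5 kcal/mol too low. For the step as a whole there is a -0.2 kcal/mol reaction energy, from start to end of the path. The barrier comes from a single starting conformer.

Next, the bonds. GFN2-xTB provided the bond orders, of Wiberg's kind. On the ring side there is C5-C2 with a bond order of 1.25 in the transition state, next to O9-C5 with a bond order of 1.46. In the allyl part there is C8-C6 with a bond order of 1.37, next to C4-C8 with a bond order of 1.52.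

The carbon-oxygen bond that breaks has C6-O9 with a bond order of 0.29. Side by side, the geometries give C6-O9 measuring 1.46 Å at the path's start and C6-O9 at 2.06 Å in the transition state. The guess of 2.30 Å for C6-O9 proved 0.24 Å too long.

The bond that forms has C4-C2 with a bond order of 0.32. The optimised structures give C4-C2 of length 1.56 Å at the end of the path and C4-C2 at 2.20 Å at the saddle. The forecast of 2.50 Å for C4-C2 turned out 0.30 Å too long. The potential stands in for ωB97M-V/def2-TZVPD. A shift fitted to DFT on like steps lowered the energy of the saddle point by three tenths of a kcal/mol.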